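In `C[C:6]#[N+:8][CH-:3]/[CH:2]=[C:4](\[CH3:5])OC(C)C`, C4 carries an isopropoxy group through its oxygen and a methyl group whose carbon is C5, and C4 is double-bonded to C2. C2 is joined to C3, a carbon with a formal negative charge, and C3 is joined to N8, which has a formal positive charge and a triple bond to C6. C6 carries a methyl group of its own. H5 sits on C5 in the drawn reactant and on C6 in the drawn product: `CC(C)O/[C:4](=[CH:2]/[CH-:3][N+:8]#[C:6]C)[CH3:5]>>CC(C)O[C:4](/[CH:2]=[CH:3]\[N:8]=[CH:6]\C)=[CH2:5]`. The step drawn here, read from left to right, is a [1,6] shift of hydrogen from a methyl group, cis to the dipole on the far carbon of the vinyl group, to the nitrile carbon of a C-vinyl nitrile ylide, giving a 2-azatriene. H5-C5 breaks and H5-C6 forms. C5-C4 rises to a double bond, C2-C3 rises to a double bond, C4-C2 drops to a single bond, and C6-N8 drops from a triple to a double bond.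

How high is the saddle point between these two structures, and how far does that number differ from one level of theory to another? What reaction energy separates the two ends of the path? The saddle point and the minima on both sides were optimised at B3LYP-D3(BJ)/def2-SVP, and every other level here is a single point on those geometries. The setting, unless another is named: electronic energy, B3LYP-D3(BJ)/def2-SVP, the gas phase, with a barrier measured from the minimum at the reactant end of the path. For the transfer of H5 from C5 to C6, the calculation finds an 11.0 kcal/mol barrier above the minimum at the reactant end of the path, in electronic energy at B3LYP-D3(BJ)/def2-SVP in the gas phase.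

The first single point yields a 15.1 kcal/mol barrier above the minimum at the reactant end of the path, in electronic energy at M06-2X/def2-TZVP//B3LYP-D3(BJ)/def2-SVP in the gas phase. The second assigns the step a 10.2 kcal/mol barrier above the minimum at the reactant end of the path, in electronic energy at PBE0-D3(BJ)/def2-TZVP//B3LYP-D3(BJ)/def2-SVP in the gas phase. The third puts forward a 12.9 kcal/mol barrier above the minimum at the reactant end of the path, in electronic energy at ωB97X-D/6-311+G(d,p)//B3LYP-D3(BJ)/def2-SVP in the gas phase.

Now the reaction energies, taken in the same sequence. The level of the geometry gives a -17.6 kcal/mol reaction energy between the minima at the two ends of the path, in electronic energy at B3LYP-D3(BJ)/def2-SVP in the gas phase. The first single point yields a -21.2 kcal/mol reaction energy between the minima at the two ends of the path, in electronic energy at M06-2X/def2-TZVP//B3LYP-D3(BJ)/def2-SVP in the gas phase. The second assigns the step a -19.0 kcal/mol reaction energy between the minima at the two ends of the path, in electronic energy at PBE0-D3(BJ)/def2-TZVP//B3LYP-D3(BJ)/def2-SVP in the gas phase. The third puts forward a -22.2 kcal/mol reaction energy between the minima at the two ends of the path, in electronic energy at ωB97X-D/6-311+G(d,p)//B3LYP-D3(BJ)/def2-SVP in the gas phase.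

What remains is the difference between each single-point barrier and the barrier at the level of the geometry. For the first single point, going from B3LYP-D3(BJ)/def2-SVP to M06-2X/def2-TZVP//B3LYP-D3(BJ)/def2-SVP, in electronic energy in the gas phase, raises the barrier, counted from the minimum at the reactant end of the path, by 4.1 kcal/mol. For the second, going from B3LYP-D3(BJ)/def2-SVP to PBE0-D3(BJ)/def2-TZVP//B3LYP-D3(BJ)/def2-SVP, in electronic energy in the gas phase, moves the barrier, counted from the minimum at the reactant end of the path, by 0.8 kcal/mol: the two values count as about the same. For the third, going from B3LYP-D3(BJ)/def2-SVP to ωB97X-D/6-311+G(d,p)//B3LYP-D3(BJ)/def2-SVP, in electronic energy in the gas phase, raises the barrier, counted from the minimum at the reactant end of the path, by 1.9 kcal/mol.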